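A methoxy group and a difluoromethyl group sit on neighbouring ring carbons of the reactant, and next to the carbon that bears the difluoromethyl group stands a ketone carbonyl: `CO[C:9]1=[CH:8][C:5](=O)[C@H:6]1C(F)F>>CO/[C:9]([CH:8]=[C:5]=O)=[CH:6]\C(F)F`. As drawn, from left to right, this step is an electrocyclic ring opening of a cyclobutenone to a vinylketene.

What does the reactant hold? It is a four-membered ring of carbon atoms with one double bond in the ring and one carbonyl group on it. Round the ring the atoms run C5, C6, C9, C8. C5 is the carbonyl carbon. C6 is the saturated ring carbon: it carries a hydrogen and the difluoromethyl group, and it is the one stereocentre as drawn. C9 carries the methoxy group and is doubly bonded to C8, which carries a hydrogen.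

Which bonds change? One bond breaks and three change their order. C5-C6 breaks, and that opens the ring. C5-C8 rises to a double bond. C9-C6 rises to a double bond. C8-C9 drops to a single bond. The oxygen on C5, the methoxy oxygen on C9 and the difluoromethyl carbon on C6 stay attached to the same atoms.

What is new in the product? It is an open chain. One end is a ketene, with C5 doubly bonded to both C8 and its oxygen. C8 keeps its hydrogen. The new double bond between C9 and C6 has the methoxy group at C9, and the hydrogen and the difluoromethyl group at C6, which is no longer a stereocentre.

On geometries from B3LYP-D3(BJ)/def2-SVP throughout: electronic energies in the gas phase, with barriers from the reactant at its lowest located minimum. Between B3LYP-D3(BJ)/def2-SVP and B3LYP-D3(BJ)/def2-TZVP this step's barrier moves by -2.5 kcal/mol: from 23.9 kcal/mol to 21.4 kcal/mol. Eight of ten of the 578 steps of its class computed alike show a move between -2.1 kcal/mol and -0.7 kcal/mol, with a median of -1.3 kcal/mol: this step lies under the lower end of that span. For a next step of this class computed alike: add the class's median to the barrier at B3LYP-D3(BJ)/def2-SVP and allow for 0.8 kcal/mol: so near the sum came to the barrier at B3LYP-D3(BJ)/def2-TZVP in eight of ten or more of these steps. Tried on this step: 22.6 kcal/mol expected, 21.4 kcal/mol found at B3LYP-D3(BJ)/def2-TZVP: off by 1.2 kcal/mol, outside the allowance.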